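What is drawn, ahead of any calculation? Two rings, `FC(F)(F)O[C:3]1=[C:2](Cl)[CH2:1][N:9]=[N:7][CH2:5]1` and `C[Si](C)(C)[C:3]1=[C:2](Cl)[CH2:1][N:9]=[N:7][CH2:5]1`, that differ in one group. Each carries chlorine on C2 and a nitrogen-nitrogen double bond between N7 and N9. C1 and C5 are methylene carbons, and each holds one of the bonds that must go: C1-N9 breaks, C5-N7 breaks, and N7-N9 leaves as dinitrogen. The carbons left behind rearrange: C1-C2 rises to a double bond, C3-C5 rises to a double bond, and C2-C3 drops to a single bond. The group that varies, trifluoromethoxy in one member and trimethylsilyl in the other, sits on C3. C3 holds neither breaking bond, yet it stands next to C5, the carbon that gives up N7.

What should one group on C3 do to a step whose breaking bonds it does not hold? The forecaster reasoned that groups raising the electron density of the carbon pi system should ease the loss of dinitrogen. The forecaster pictured the trimethylsilyl group as a donor to that pi system with little inductive withdrawal. The forecaster thought the trifluoromethoxy group would pull density through the sigma framework and leave the carbon fragment less electron-rich. The forecaster concluded that the trimethylsilyl member would have the lower barrier, and it judged the size of the gap as well.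

The level is ωB97M-V/def2-TZVP//B3LYP-D3(BJ)/def2-SVP in the gas phase and the energies are given in electronic energy, unless something else is named; a barrier is counted from the reactant at its lowest located minimum. The blind forecast that the trimethylsilyl member would have the lower barrier does not hold: the barrier in electronic energy above the reactant at its lowest located minimum at ωB97M-V/def2-TZVP//B3LYP-D3(BJ)/def2-SVP in the gas phase for the trifluoromethoxy member, 12.6 kcal/mol, is lower than that for the trimethylsilyl member, 13.7 kcal/mol. On the width of the gap, the blind forecast of 1.5 kcal/mol for the gap by which the trimethylsilyl member would lie below the other, both barriers taken in electronic energy above the reactant at its lowest located minimum at ωB97M-V/def2-TZVP//B3LYP-D3(BJ)/def2-SVP in the gas phase, came out 2.6 kcal/mol too large. Set the two members side by side and the barrier in electronic energy above the reactant at its lowest located minimum at ωB97M-V/def2-TZVP//B3LYP-D3(BJ)/def2-SVP in the gas phase of the trifluoromethoxy member lies 1.1 kcal/mol below that of the trimethylsilyl member. What of the level used for the geometries? The barrier in electronic energy above the reactant at its lowest located minimum at B3LYP-D3(BJ)/def2-SVP in the gas phase for the trimethylsilyl member, 10.8 kcal/mol, and that for the trifluoromethoxy member, 10.2 kcal/mol, are about the same.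

Energies alone leave the transition states unexamined: how far has each carbon-nitrogen bond gone, and where does charge sit? The charges are IAO charges and the bond orders are of Wiberg's kind, in the IAO basis, at B3LYP-D3(BJ)/def2-SVP. Does one breaking bond run ahead of the other in the trifluoromethoxy member? C5-N7 and C1-N9 are about equally far along at the transition state of the trifluoromethoxy member. And in the trimethylsilyl member? C1-N9 and C5-N7 are about equally far along at the transition state of the trimethylsilyl member. What do the two look like when compared directly? The two members are about the same in the share of its change in bond order that C1-N9 has made, the share of its change in bond order that C5-N7 has made, the charge on C1, the charge on N7 and the charge on N9, all at the transition state.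

Where does each step end, once the two separate molecules stand apart? The reaction energy in electronic energy between the separate, relaxed molecules of the two sides at ωB97M-V/def2-TZVP//B3LYP-D3(BJ)/def2-SVP in the gas phase for the trimethylsilyl member, -33.8 kcal/mol, is higher than that for the trifluoromethoxy member, -38.6 kcal/mol.

The atom to ask about now is C5, the neighbour of C3. What charge does it carry at each transition state? The charge on C5 at the transition state of the trimethylsilyl member, -0.19 e, is more positive than that at the transition state of the trifluoromethoxy member, -0.24 e. Does the charge on C5 go along with the barrier in this pair?

In this pair the lower barrier in electronic energy above the reactant at its lowest located minimum at ωB97M-V/def2-TZVP//B3LYP-D3(BJ)/def2-SVP in the gas phase goes with the more negative charge on C5 at the transition state.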